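`c1ccc(O[C:10]([CH:5]=[C:2]=[O:1])=[O:4])cc1.FC[CH:9]=[O:7]>>FC[C@@H:9]1[O:4][C:10](Oc2ccccc2)=[CH:5][C:2](=[O:1])[O:7]1`

`c1ccc([C:10]([CH:5]=[C:2]=[O:1])=[O:4])cc1.FC[CH:9]=[O:7]>>FC[C@@H:9]1[O:4][C:10](c2ccccc2)=[CH:5][C:2](=[O:1])[O:7]1`

The two reactions shown share their class: either one, taken from left to right as drawn, is a [4+2] cycloaddition of an alpha-oxoketene with a carbonyl compound to a 1,3-dioxin-4-one.

Both the phenoxy member and the phenyl member start from the same aldehyde on the left-hand side: C9 is its carbonyl carbon, O7 its carbonyl oxygen, and a fluoromethyl group sits on C9. The other molecule on the left carries a ketene unit, with C5 double-bonded to C2 and C2 double-bonded to O1. C5 is joined to a carbonyl carbon, C10, whose oxygen is O4.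

The right-hand side of each reaction is one molecule, built on a six-membered ring with two oxygens in it. Going round that ring, one meets C9, O4, C10, C5, C2 and O7, and then C9 again. O1 stands outside the ring as a carbonyl oxygen on C2.

Two bonds form: O4-C9 and C2-O7. C9-O7, O4-C10 and C5-C2 each drop to a single bond, and C10-C5 rises to a double bond.

The one group that is changed stands on C10, on both sides of each reaction. The phenoxy member has a benzene ring tied to C10 through an oxygen atom; the phenyl member has that ring tied straight to C10, carbon to carbon. C10 is itself an atom whose bonds change, and it is next to O4, which takes up a new bond.

The reaction energies compared are electronic ones, for the gas phase; reactants and products keep the structures optimised at B3LYP-D3(BJ)/def2-SVP, at whichever level their energy is computed; lower means further towards the negative; at 1.0 kcal/mol or less apart, two reaction energies are too close to call; one definition serves both members: right-hand side less left-hand side, taken between the separate, relaxed molecules of the two sides.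

At B3LYP/def2-SVP the reaction energy of the phenoxy member is -16.9 kcal/mol and that of the phenyl member -30.7 kcal/mol: the phenyl member is lower in reaction energy by 13.8 kcal/mol.

For the reaction energy at B3LYP-D3(BJ)/def2-SVP the calculation returns -23.2 kcal/mol for the phenoxy member and -35.8 kcal/mol for the phenyl member; the two differ by 12.6 kcal/mol, with the phenyl member the lower.

The difference, the phenyl member's reaction energy less the phenoxy member's, is itself a reaction energy: that of a formal exchange, the phenyl member's reaction run forwards and the phenoxy member's run backwards.

Between B3LYP/def2-SVP and B3LYP-D3(BJ)/def2-SVP the shifts in reaction energy are -6.3 kcal/mol for the phenoxy member, -5.1 kcal/mol for the phenyl member; the difference was -13.8 kcal/mol and becomes -12.6 kcal/mol: a change of 1.2 kcal/mol.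

The count for this class covers 828 pairs built from 470 reactions: signs aside, the median is 5.6 kcal/mol for a reaction energy's shift and 0.5 kcal/mol for a difference's change, and 1.1 kcal/mol bounds the change in eight pairs out of ten; a lower member can be named at B3LYP/def2-SVP in 572 pairs: at B3LYP-D3(BJ)/def2-SVP the same member is lower in 503, the other in 1, and the call is too close in 68; this pair is one of the pairs counted for the class.

In the case of one more pair from this class, the difference at B3LYP-D3(BJ)/def2-SVP can be put equal to the one at B3LYP/def2-SVP, a rule that is off by 1.1 kcal/mol or less eight times out of ten; of the 572 ranked pairs the ranking survives in 503; single reaction energies are shifted at least twice as much, 5.6 kcal/mol against 0.5 kcal/mol in the median; agreement between the two settings is counted; the accuracy of either level is a separate matter.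

The rule, applied to this pair, misses by 1.2 kcal/mol, outside the 1.1 kcal/mol allowed; and the phenyl member keeps the lower reaction energy from B3LYP/def2-SVP to B3LYP-D3(BJ)/def2-SVP.

How often such an estimate holds was counted on some computed cases of the class; for further cases it may hold less often.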